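Which bonds have to be made and broken in `C[CH:1]=[N+:6]=[N-:2].C[C:3](C)=[N:5]CC#N>>C[C@@H:1]1[N:6]=[N:2][N:5](CC#N)[C:3]1(C)C`?

As drawn, from left to right, this step is a 1,3-dipolar cycloaddition of a diazo compound to an imine.

Two bonds form, C1-C3 and N2-N5, and none breaks. C1-N6 drops to a single bond. C3-N5 drops to a single bond.

What does the diazo compound bring to these changes? Its three reacting atoms stand in a chain, C1, N6 and N2. C1 carries a methyl group and one hydrogen and is doubly bonded to N6. N6 is the central atom and has the positive formal charge. N2 is the terminal atom, has the negative formal charge and carries no substituent.

What does the imine bring? Its reacting atoms are C3 and N5, joined by a double bond. C3 carries two methyl groups and no hydrogen. N5 carries a methylene group, and that methylene carries a cyano group. The cyano group has no labelled atom, and none of its bonds stands among the changes.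

Which ends are joined? C1, the carbon end of the diazo compound, joins C3, the carbon of the imine. N2, the terminal nitrogen, joins N5, the imine nitrogen.

What is new in the product? A five-membered ring of two carbons and three nitrogens closes, and the two formal charges are gone. C1 is now a stereocentre, drawn with one defined configuration. C3 is a ring carbon with four single bonds, and N5 is a ring nitrogen that keeps its side chain with the cyano group.

Counted from the separated molecules: electronic energies, gas phase, geometries from B3LYP-D3(BJ)/def2-SVP throughout. +4.0 kcal/mol: by so much this step's barrier moves from B3LYP-D3(BJ)/def2-SVP, 12.2 kcal/mol, to ωB97M-V/def2-TZVP, 16.2 kcal/mol. The 54 steps of its class computed alike show +3.2 kcal/mol in the median for that change, eight of ten between +2.0 kcal/mol and +4.2 kcal/mol: this step lies inside that span. For a next step of this class computed alike: add the class's median to the barrier at B3LYP-D3(BJ)/def2-SVP and allow for 1.2 kcal/mol: in eight of ten or more of these steps the sum lay that near the barrier at ωB97M-V/def2-TZVP. This step's own sum, 15.4 kcal/mol, misses its barrier at ωB97M-V/def2-TZVP by 0.8 kcal/mol: within the allowance; taken as it is, the barrier at B3LYP-D3(BJ)/def2-SVP misses that at ωB97M-V/def2-TZVP by 4.0 kcal/mol; this step is one of the 54 steps counted.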